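Student: When someone quotes "the barrier" of a step, which number do they mean?

Tutor: Let us take one step and read its structures before any energy comes in: `C[C:2](/[CH:4]=[C:9](/c1ccc([N+](=O)[O-])cc1)[CH:1]=[CH2:3])=[C:5]=O>>C[C:2]1=[CH:4][C:9](c2ccc([N+](=O)[O-])cc2)=[CH:1][CH2:3][C:5]1=O`. On the left, C5 is the ketene carbon: it carries the oxygen and is double-bonded to C2. C2 bears a methyl group and is joined to C4. C4 is double-bonded to C9, and C9 bears the nitrophenyl ring and is joined to C1. C1 is double-bonded to the methylene end, C3. Now read across to the right. C5-C3 forms, and that closes the ring. C5-C2 drops to a single bond, and so do C4-C9 and C1-C3. C2-C4 rises to a double bond, and C9-C1 rises to a double bond as well.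

The step drawn here, read from left to right, is a six-electron ring closure of a dienylketene to a cyclohexa-2,4-dienone.

What is open? How high is the barrier of this step? Does its number stay put when the kind of energy changes? What happens to it when the level of theory changes? And where does the step end?

Every energy needs a convention, and ours is this: energies are given in electronic energy at ωB97M-V/def2-TZVP//B3LYP-D3(BJ)/def2-SVP in the gas phase, unless something else is named, and a barrier is counted from the minimum at the reactant end of the path. On that footing, the step has a barrier in electronic energy above the minimum at the reactant end of the path at ωB97M-V/def2-TZVP//B3LYP-D3(BJ)/def2-SVP in the gas phase that comes to 10.1 kcal/mol. All the numbers that come now belong to one and the same saddle point.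

Begin with the kinds of energy. The next kind gives a barrier in electronic energy with zero-point energy above the minimum at the reactant end of the path at ωB97M-V/def2-TZVP//B3LYP-D3(BJ)/def2-SVP in the gas phase that comes to 9.8 kcal/mol. The enthalpy of activation is the enthalpy difference between the saddle point and the starting minimum, with zero-point and thermal energy included beside the electronic energy. For this step the calculation arrives at a barrier in enthalpy above the minimum at the reactant end of the path at ωB97M-V/def2-TZVP//B3LYP-D3(BJ)/def2-SVP in the gas phase that comes to 9.2 kcal/mol. Free energy comes next, and here the step has a barrier in free energy (harmonic, 1 atm) above the minimum at the reactant end of the path at ωB97M-V/def2-TZVP//B3LYP-D3(BJ)/def2-SVP in the gas phase that comes to 10.7 kcal/mol. A different treatment of the low modes leads to a barrier in free energy (low modes after Grimme, 1 atm) above the minimum at the reactant end of the path at ωB97M-V/def2-TZVP//B3LYP-D3(BJ)/def2-SVP in the gas phase that comes to 10.5 kcal/mol. The standard state is one more setting to vary. With the harmonic treatment, the step shows a barrier in free energy (harmonic, 1 M) above the minimum at the reactant end of the path at ωB97M-V/def2-TZVP//B3LYP-D3(BJ)/def2-SVP in the gas phase that comes to 10.7 kcal/mol. With the low modes treated the other way, it shows a barrier in free energy (low modes after Grimme, 1 M) above the minimum at the reactant end of the path at ωB97M-V/def2-TZVP//B3LYP-D3(BJ)/def2-SVP in the gas phase that comes to 10.5 kcal/mol.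

Now keep the geometries as they are and vary the method instead. On the geometries optimised at B3LYP-D3(BJ)/def2-SVP, the saddle point's and those of the minima on both sides, the barrier in electronic energy above the minimum at the reactant end of the path in the gas phase comes to 6.4 kcal/mol at B3LYP-D3(BJ)/def2-SVP, 10.1 kcal/mol at M06-2X/6-311+G(d,p), 9.1 kcal/mol at M06-2X/6-31G(d), 6.2 kcal/mol at PBE0-D3(BJ)/def2-TZVP and 10.1 kcal/mol at ωB97M-V/def2-TZVP. Three of these levels can be set against the level of the geometry itself. Taking them in turn, going from B3LYP-D3(BJ)/def2-SVP to M06-2X/6-31G(d)//B3LYP-D3(BJ)/def2-SVP, in electronic energy in the gas phase, raises the barrier, counted from the minimum at the reactant end of the path, by 2.7 kcal/mol. Next, going from B3LYP-D3(BJ)/def2-SVP to M06-2X/6-311+G(d,p)//B3LYP-D3(BJ)/def2-SVP, in electronic energy in the gas phase, raises the barrier, counted from the minimum at the reactant end of the path, by 3.7 kcal/mol. Finally, going from B3LYP-D3(BJ)/def2-SVP to PBE0-D3(BJ)/def2-TZVP//B3LYP-D3(BJ)/def2-SVP, in electronic energy in the gas phase, moves the barrier, counted from the minimum at the reactant end of the path, by 0.2 kcal/mol, which counts as about the same.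

That leaves the place where the step ends, with the ring closed and C5 a ring carbonyl carbon. The step shows a reaction energy of -32.2 kcal/mol in electronic energy between the minima at the two ends of the path at B3LYP-D3(BJ)/def2-SVP in the gas phase. It has a reaction energy of -33.0 kcal/mol in electronic energy between the minima at the two ends of the path at ωB97M-V/def2-TZVP//B3LYP-D3(BJ)/def2-SVP in the gas phase.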